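`COC(OC)[S@@+:9]([CH2-:5])[C:1](C)(C)[CH3:2]>>COC(OC)[S:9][CH3:5].C[C:1](C)=[CH2:2]`

`C[C:1](C)([S@@+:9](c1ccc(C#N)cc1)[CH2-:5])[CH3:2]>>N#Cc1ccc([S:9][CH3:5])cc1.C[C:1](C)=[CH2:2]`

The two reactions shown share their class: either one, taken from left to right as drawn, is an alpha',beta elimination of a free sulfonium ylide over five centres, the ylide carbon taking the beta hydrogen, giving an alkene and a sulfide.

One group changes between the two structures: the one on S9, which is dimethoxymethyl in the dimethoxymethyl member and 4-cyanophenyl in the 4-cyanophenyl member. The left-hand side of each reaction is a single molecule, the ylide. Its S9 bears a positive formal charge and three carbons: the negatively charged methylene carbon C5, the quaternary carbon C1 of a tert-butyl group, and the attached carbon of the changed group. C2 is one of the methyl carbons on C1, and H2 is one of its hydrogens. The right-hand side of each reaction is two molecules: the sulfide, where C5 is a methyl carbon on S9, and the alkene, built from C1, C2 and the other two methyl carbons. The formal charges are gone. In both reactions H2-C5 forms, H2-C2 breaks, C1-S9 breaks, and C2-C1 rises to a double bond. The changed group sits on S9, an atom whose bonds change, on the left-hand side, and on S9 again in the sulfide on the right-hand side; the alkene has none of it. In the 4-cyanophenyl member the cyano group stands para to S9 on the ring; in the dimethoxymethyl member both methoxy oxygens are on the carbon bonded to S9.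

The same structures, optimised at B3LYP-D3(BJ)/def2-SVP, are used for both kinds of energy, and the harmonic frequencies come from that level; both reaction energies are defined alike: the difference between the separate, relaxed molecules of the two sides, with the left-hand side subtracted; which member has the lower, that is the more negative, reaction energy is said only for differences above 1.0 kcal/mol; the reaction energies compared come from the single level B3LYP-D3(BJ)/def2-SVP, for the gas phase; each free energy is that of ideal gases at 1 atm and 298.15 K; both reactions split one molecule into two; the entropy gained with the new free motion enters only the free energy, with a minus sign. The dimethoxymethyl member's reaction energy in electronic energy amounts to -32.8 kcal/mol, the 4-cyanophenyl member's to -34.2 kcal/mol; the two differ by 1.4 kcal/mol, with the 4-cyanophenyl member the lower. In free energy the reaction energy of the dimethoxymethyl member is -47.0 kcal/mol and that of the 4-cyanophenyl member -47.7 kcal/mol; neither is named as the lower, since 0.7 kcal/mol is too close to call. Subtracting the dimethoxymethyl member's reaction energy from the 4-cyanophenyl member's gives the energy of a formal exchange: the 4-cyanophenyl member's reaction forwards, the dimethoxymethyl member's backwards. Between electronic energy and free energy the shifts in reaction energy are -14.2 kcal/mol for the dimethoxymethyl member, -13.5 kcal/mol for the 4-cyanophenyl member; the difference was -1.4 kcal/mol and becomes -0.7 kcal/mol: a change of 0.7 kcal/mol. In this class, where 45 pairs of 38 reactions are counted, 0.4 kcal/mol is the median size of a difference's change, 13.4 kcal/mol that of a reaction energy's shift; in eight pairs out of ten the change is 0.9 kcal/mol or less; of 33 pairs with a lower member in electronic energy, that member is still the lower in free energy in 31, the other one in none, and the call is too close in 2; this pair is one of the pairs counted for the class. If a further pair from the class is to be judged, the difference in electronic energy is kept as the estimate in free energy, with 0.9 kcal/mol either way covering eight cases out of ten; the ranking is kept in 31 of 33 ranked pairs; single reaction energies are shifted at least twice as much, 13.4 kcal/mol against 0.4 kcal/mol in the median; agreement between the two settings is counted; the accuracy of the harmonic treatment is a separate matter. In this pair the difference changes by 0.7 kcal/mol, within the rule's 0.9 kcal/mol; in electronic energy the lower reaction energy belongs to the 4-cyanophenyl member; in free energy the call is too close.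

How often such an estimate holds was counted on some computed cases of the class; for further cases it may hold less often.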